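A: Here is the step: `[Rh+2:6]<-1<-2<-3<-4(<-[cH]5[cH]4[cH]3[cH-]2[cH]15)(<-[n:1]1c(-c2sc(c[cH:4]2)Cl)cc(C(N2CCOCC2)=O)c2c1cccc2)[O:5]C(C(C)(C)C)=[O:2]>>[Rh+2:6]1<-2<-3<-4<-5(<-[O:5]=C(C(C)(C)C)[OH:2])(<-[n:1]6c7c(c(C(N8CCOCC8)=O)cc6-c6[c:4]1cc(s6)Cl)cccc7)<-[cH]1[cH]5[cH-]2[cH]4[cH]31`. Let us walk it from the far end. A morpholine ring sits there, its nitrogen bonded to an amide carbonyl.

B: That carbonyl carbon hangs on a quinoline, on the half of the ring system that holds N1. The carbon beside N1 bears a thiophene.

A: The thiophene has a chlorine on the carbon next to its sulfur, at the side away from the quinoline. C4 stands beside the thiophene carbon that holds the quinoline, and H4 sits on C4.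

B: From N1 we step onto the metal. At the start Rh6 holds cyclopentadienyl and pivalate.

A: What kind of event is this?

B: The step is a carbon-hydrogen cleavage at rhodium in which a bound carboxylate takes the hydrogen.

A: Which bonds change?

B: As drawn, Rh6-C4 and H4-O2 form, and C4-H4 breaks.

A: Where do the numbers come from?

B: A neural network potential named OrbMol v2 yielded the geometries and energies.

A: Where is C4 before anything happens?

B: Though it is not drawn, at the start C4 is in contact with Rh6.

A: What charge does the system carry?

B: The complex is a cation with one charge, treated without a counterion.

A: Which form opens the count?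

B: The start is the form with one arm of the carboxylate free, and the cost of reaching it from the chelate is left out.

A: How much of the chemistry do we follow here?

B: This is one step of the cycle, from a complex taken as already formed.

A: Take the three points, beginning with the metal and its new partner.

B: In the first minimum Rh6-C4 is 2.49 Å, at the transition state 2.20 Å, in the second minimum 2.02 Å.

A: And the hydrogen on its way across?

B: C4-H4 goes from 1.08 Å in the first minimum to 1.27 Å at the saddle. H4-O2 goes from 1.38 Å at the saddle to 0.98 Å in the second minimum. At the transition state the angle C4-H4-O2 comes to 168°.

A: What does the rest of the metal do?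

B: Rh6-O5 stands at 2.06 Å at the saddle, against 2.03 Å in the first minimum and 2.13 Å in the second minimum. The angle O5-Rh6-C4 measures 99° at the saddle point. The ring that runs through Rh6, N1 and C4 appears in the angle at the metal: the angle N1-Rh6-C4 is 78° in the transition structure and 79° in the second minimum.

A: Now the energies. How were they obtained?

B: OrbMol v2 approximates ωB97M-V/def2-TZVPD, and a small network trained at that level on like steps corrected its electronic energies.

A: What do they leave out?

B: Zero-point energy is left out of the electronic energies, and a hydrogen moves in this step.

A: What is the scale?

B: Gas-phase electronic energy is meant, counted from the starting form.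

A: What stands between the start and the transition state?

B: The hydrogen transfer meets a 4.6 kcal/mol barrier.

A: Over how many conformers?

B: The barrier belongs to a single starting conformer.

A: And the end of the step?

B: Counted from the start, the final form is 16.6 kcal/mol lower.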